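In `C/[N:8]=[CH:4]/[CH-:5][N+:2]#[C:9]c1ccncc1>>C[n:8]1[cH:4][cH:5][n:2][c:9]1-c1ccncc1`, one bond has to be made, C9-N8, and none is drawn as breaking. The left side is an open chain: the methyl group stands on N8, N8 is joined to C4, C4 to C5, C5 to N2, and N2 to C9, which bears the pyridine ring. N2 carries the formal positive charge and C5 the formal negative charge. The two ends of this chain are N8 and C9. Once they are joined, a five-membered ring of N8, C4, C5, N2 and C9 stands in the product. Around that ring the drawing changes as well: C5-C4 gains double-bond character, C4-N8 drops to a single bond, and C9-N2, a triple bond on the left, is a ring bond on the right. The step drawn here, read from left to right, is a ring closure of a C-imidoyl nitrile ylide to an imidazole.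

The saddle point of this step and the minima on both sides were optimised at B3LYP-D3(BJ)/def2-SVP, and every other level here is a single point on those geometries. How high is the barrier to forming C9-N8? How far does its value differ from level to level? What reaction energy goes with the step?

The setting, unless another is named: electronic energy, B3LYP-D3(BJ)/def2-SVP, the gas phase, with a barrier measured from the reactant at its lowest located minimum. For the step as drawn, the calculation gives a 1.5 kcal/mol barrier in electronic energy above the reactant at its lowest located minimum at B3LYP-D3(BJ)/def2-SVP in the gas phase. The single points begin with a 2.5 kcal/mol barrier in electronic energy above the reactant at its lowest located minimum at B3LYP/6-31G(d)//B3LYP-D3(BJ)/def2-SVP in the gas phase. Next in the series comes a 2.4 kcal/mol barrier in electronic energy above the reactant at its lowest located minimum at B3LYP/def2-SVP//B3LYP-D3(BJ)/def2-SVP in the gas phase. Turning to the next functional, one finds a 1.3 kcal/mol barrier in electronic energy above the reactant at its lowest located minimum at PBE0-D3(BJ)/def2-TZVP//B3LYP-D3(BJ)/def2-SVP in the gas phase. The series continues with a 2.1 kcal/mol barrier in electronic energy above the reactant at its lowest located minimum at ωB97X-D/def2-SVP//B3LYP-D3(BJ)/def2-SVP in the gas phase. It closes with a 2.0 kcal/mol barrier in electronic energy above the reactant at its lowest located minimum at ωB97M-V/def2-TZVP//B3LYP-D3(BJ)/def2-SVP in the gas phase.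

Now the reaction energies, in the same order of levels. Forming C9-N8 and closing the ring comes with a reaction energy of -58.8 kcal/mol in electronic energy between the reactant and the product, each at its lowest located minimum at B3LYP-D3(BJ)/def2-SVP in the gas phase. The first two single points yield a reaction energy of -56.1 kcal/mol in electronic energy between the reactant and the product, each at its lowest located minimum at B3LYP/6-31G(d)//B3LYP-D3(BJ)/def2-SVP in the gas phase and a reaction energy of -56.2 kcal/mol in electronic energy between the reactant and the product, each at its lowest located minimum at B3LYP/def2-SVP//B3LYP-D3(BJ)/def2-SVP in the gas phase. Next stands a reaction energy of -64.0 kcal/mol in electronic energy between the reactant and the product, each at its lowest located minimum at PBE0-D3(BJ)/def2-TZVP//B3LYP-D3(BJ)/def2-SVP in the gas phase. The final pair consists of a reaction energy of -67.8 kcal/mol in electronic energy between the reactant and the product, each at its lowest located minimum at ωB97X-D/def2-SVP//B3LYP-D3(BJ)/def2-SVP in the gas phase and a reaction energy of -66.6 kcal/mol in electronic energy between the reactant and the product, each at its lowest located minimum at ωB97M-V/def2-TZVP//B3LYP-D3(BJ)/def2-SVP in the gas phase.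

How far does each barrier stand from the value at the geometry's own level? Taking the dispersion term separately, at B3LYP-D3(BJ)/def2-SVP, in electronic energy, the D3(BJ) dispersion term moves the barrier, counted from the reactant at its lowest located minimum, by 0.9 kcal/mol: the two values count as about the same. For the next functional, from B3LYP-D3(BJ)/def2-SVP to PBE0-D3(BJ)/def2-TZVP//B3LYP-D3(BJ)/def2-SVP the barrier, counted from the reactant at its lowest located minimum, moves by 0.2 kcal/mol: the two values count as about the same; both barriers are in electronic energy in the gas phase. The final pair opens as follows: from B3LYP-D3(BJ)/def2-SVP to ωB97X-D/def2-SVP//B3LYP-D3(BJ)/def2-SVP the barrier, counted from the reactant at its lowest located minimum, moves by 0.6 kcal/mol: the two values count as about the same; both barriers are in electronic energy in the gas phase. The series ends here: from B3LYP-D3(BJ)/def2-SVP to ωB97M-V/def2-TZVP//B3LYP-D3(BJ)/def2-SVP the barrier, counted from the reactant at its lowest located minimum, moves by 0.5 kcal/mol: the two values count as about the same; both barriers are in electronic energy in the gas phase.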